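How far along its path does the saddle point of `CC(=O)OCc1ccc[n:9][c:8]1[N:2]=[N+:3]=[N-:6]>>CC(=O)OCc1ccc[n:9]2[c:8]1[n:2][n:3][n:6]2` lie, and where does that stand among the steps of its class? The one bond to be made is N9-N6, and as drawn none has to be broken: C8-N2 and N3-N6 link the same atoms on both sides. The new bond joins N9, the nitrogen of the pyridine ring, to N6, the terminal nitrogen of the azide group. As drawn, from left to right, this step is an azide-tetrazole ring closure.

The reactant is a pyridine with two substituents on neighbouring ring carbons. The azide group stands on C8, the ring carbon bonded to N9, and it is attached through its inner nitrogen N2. Its chain runs from N2 through N3 to N6, with double bonds drawn between N2 and N3 and between N3 and N6, a formal positive charge on N3 and a formal negative charge on N6. N2 has no formal charge. N9 carries no substituent in the reactant: its two neighbours are C8 and a ring carbon that bears a hydrogen. The other ring neighbour of C8 is a carbon that bears the acetoxymethyl group, a methylene linked through oxygen to an acetyl group. The remaining three ring carbons each bear a hydrogen. None of the bonds of the acetoxymethyl group stands among the bonds that change.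

Counted along the chain, N9, C8, N2, N3 and N6 are five atoms in a row, so joining the ends N9 and N6 closes a five-membered ring. That ring holds four nitrogens and one carbon, and it is a tetrazole ring. In the product N9 has three neighbours, namely C8, N6 and its ring carbon. N9 and C8 are the two atoms shared by the five-membered ring and the six-membered pyridine ring, which stays in place. The acetoxymethyl group stays on the ring carbon bonded to C8. The product is drawn with formal charges on none of its atoms. Reactant and product are isomers, with the same atoms on both sides.

At B3LYP-D3(BJ)/def2-SVP in the gas phase: electronic energies, counted from the minimum at the reactant end of the path; a bond's progress is the share made of its change in Wiberg bond order between the path's two ends. 19.8 kcal/mol is the barrier, +0.6 kcal/mol the reaction energy. The saddle point has N9-N6 at 1.99 Å (bond order 0.44). 36%: so far the forming bond has come at the saddle point; over 382 steps of the class, computed alike, the median is 36%, and the middle eight tenths run from 23% to 39%: this step lies inside that span. Cut in two at their median reaction energy, +0.9 kcal/mol, these steps part so: the half with the lower reaction energies has its saddle points at a median of 25%, the other half at 38%: in this class the bonds have come less far at the saddle points of the steps with the lower reaction energies; this step is of the half with the lower reaction energies. From class to class: of the 87 classes computed alike, the third whose median reaction energies are the most downhill (-107.9 kcal/mol to -31.5 kcal/mol) has its classes' saddle points at a median of 27%, the middle third 39%, the third at the uphill end (-9.5 kcal/mol to +39.7 kcal/mol) 51%; this step's class, at +0.9 kcal/mol, is of the last third; for related steps textbooks know this direction, the more downhill the earlier the saddle point, as the Hammond postulate. On a next step of this step's class allow for 13 points to either side of the class's median: eight of ten or more of its steps lie within that; less far the lower that next step's reaction energy. B3LYP-D3(BJ)/def2-SVP puts this step's reaction energy too high: on the same geometries ωB97M-V/def2-TZVP gives -5.4 kcal/mol. In electronic energy the step is therefore downhill, not uphill. At ωB97M-V/def2-TZVP the median reaction energy for this step's class would be about -5 kcal/mol in place of +0.9 kcal/mol, so over half of the steps counted for it are downhill, not uphill.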